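Start with what the drawing alone tells. In `[CH2:5]=[CH:3][CH2:6][S:7][CH:9]=[CH2:4]` the sulfur S7 joins two carbon fragments. On one side stands an allyl group: the methylene C6 is bonded to S7 and to C3, and C3 carries a double bond to the terminal methylene C5. On the other side stands a vinyl group: C9 is bonded to S7 and doubly bonded to the terminal methylene C4. The product `[CH2:5]([CH:3]=[CH2:6])[CH2:4][CH:9]=[S:7]` has a thioaldehyde end and a terminal alkene, linked by two methylene carbons.

What has to happen to get from one to the other? C4-C5 forms between the two terminal methylene carbons. S7-C6 breaks. C9-S7 rises to a double bond, and so does C6-C3. C4-C9 drops to a single bond, and so does C3-C5. The six atoms named are all the heavy atoms of the molecule, and at the saddle point the reacting atoms form a ring of six atoms, a chair.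

A sceptic asks next how high the saddle point lies, and at once a second thing: high according to what? A barrier needs a convention to be readable, and here it is: barriers are counted from the reactant at its lowest located minimum; unless something else is named they are given in electronic energy, in the gas phase, at B3LYP-D3(BJ)/def2-SVP. The saddle point and the minima on both sides were optimised at that level, and every other level named below is a single point on those structures.

For the geometry's own level the computed answer is a barrier of 20.6 kcal/mol in electronic energy above the reactant at its lowest located minimum at B3LYP-D3(BJ)/def2-SVP in the gas phase. Where does the product lie against the reactant? The same calculation finds a -2.9 kcal/mol reaction energy in electronic energy between the separate, relaxed molecules of the two sides at B3LYP-D3(BJ)/def2-SVP in the gas phase.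

How does the number stand when the level is exchanged? Take the levels by name, one by one. The single points yield a barrier of 23.0 kcal/mol in electronic energy above the reactant at its lowest located minimum at PBE0-D3(BJ)/def2-TZVP//B3LYP-D3(BJ)/def2-SVP in the gas phase. As for the shift, set against B3LYP-D3(BJ)/def2-SVP, PBE0-D3(BJ)/def2-TZVP//B3LYP-D3(BJ)/def2-SVP raises the barrier, counted from the reactant at its lowest located minimum, by 2.4 kcal/mol, both in electronic energy in the gas phase. Beside it stands a -0.9 kcal/mol reaction energy in electronic energy between the separate, relaxed molecules of the two sides at PBE0-D3(BJ)/def2-TZVP//B3LYP-D3(BJ)/def2-SVP in the gas phase.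

What of the next level? Here the result is a barrier of 25.8 kcal/mol in electronic energy above the reactant at its lowest located minimum at ωB97M-V/def2-SVP//B3LYP-D3(BJ)/def2-SVP in the gas phase. In the comparison, set against B3LYP-D3(BJ)/def2-SVP, ωB97M-V/def2-SVP//B3LYP-D3(BJ)/def2-SVP raises the barrier, counted from the reactant at its lowest located minimum, by 5.2 kcal/mol, both in electronic energy in the gas phase. The two sides of the step are separated by a -4.1 kcal/mol reaction energy in electronic energy between the separate, relaxed molecules of the two sides at ωB97M-V/def2-SVP//B3LYP-D3(BJ)/def2-SVP in the gas phase.

One level is left to ask. It brings a barrier of 27.4 kcal/mol in electronic energy above the reactant at its lowest located minimum at ωB97X-D/def2-TZVP//B3LYP-D3(BJ)/def2-SVP in the gas phase, with a -2.2 kcal/mol reaction energy in electronic energy between the separate, relaxed molecules of the two sides at ωB97X-D/def2-TZVP//B3LYP-D3(BJ)/def2-SVP in the gas phase. For the shift, set against B3LYP-D3(BJ)/def2-SVP, ωB97X-D/def2-TZVP//B3LYP-D3(BJ)/def2-SVP raises the barrier, counted from the reactant at its lowest located minimum, by 6.8 kcal/mol, both in electronic energy in the gas phase.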